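`C[CH2:6][OH:3].C[C@@H](c1ccoc1)[CH:4]=[O:9]>>C[CH:6]=[O:3].C[C@@H](c1ccoc1)[CH2:4][OH:9]`

`C[CH2:6][OH:3].COC(=O)C[C@H](C)[CH:4]=[O:9]>>C[CH:6]=[O:3].COC(=O)C[C@H](C)[CH2:4][OH:9]`

One class holds both reactions shown: taken from left to right as drawn, either one is an uncatalysed transfer of two hydrogens from an alcohol to a carbonyl group.

The single change between the two reactions is the group on the carbon next to C4: a 3-furyl group in the 3-furyl member, a (methoxycarbonyl)methyl group in the (methoxycarbonyl)methyl member. On the left-hand side of each reaction stand ethanol and an aldehyde. In ethanol, C6 carries O3 and H6, and O3 carries H3; in the aldehyde, C4 is the carbonyl carbon and O9 its oxygen. On the right-hand side stand acetaldehyde and a primary alcohol. The right-hand side of both reactions has two bonds that the left-hand side lacks: H6-C4 forms and H3-O9 forms. Two bonds of the left-hand side are gone: H6-C6 breaks and O3-H3 breaks. C6-O3 rises to a double bond, and C4-O9 drops to a single bond. The changed group stands on none of these atoms. In the aldehyde on the left it is attached to the carbon next to C4, and in the alcohol on the right it keeps that place, next to the C4 that now carries H6. In the 3-furyl member a ring carbon of the furan is the attached atom; in the (methoxycarbonyl)methyl member a methylene carbon is, and it carries the ester carbonyl. Ethanol and acetaldehyde hold neither group.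

Right-hand side less left-hand side, taken between the separate, relaxed molecules of the two sides: that is either member's reaction energy; what is compared throughout is the electronic reaction energy in the gas phase; lower means further towards the negative; at 1.0 kcal/mol or less apart, two reaction energies are too close to call; reactants and products keep the structures optimised at B3LYP-D3(BJ)/def2-SVP, at whichever level their energy is computed. The 3-furyl member has a reaction energy of -1.8 kcal/mol at B3LYP-D3(BJ)/def2-SVP, the (methoxycarbonyl)methyl member one of -3.4 kcal/mol, so that the (methoxycarbonyl)methyl member lies 1.6 kcal/mol lower. At ωB97M-V/def2-TZVP, -1.8 kcal/mol is computed as the reaction energy of the 3-furyl member, -2.0 kcal/mol as that of the (methoxycarbonyl)methyl member; neither is named as the lower, since 0.2 kcal/mol is too close to call. The (methoxycarbonyl)methyl member's reaction energy less the 3-furyl member's equals the energy of an exchange on paper, in which the (methoxycarbonyl)methyl member's reaction runs forwards and the 3-furyl member's backwards. The step from B3LYP-D3(BJ)/def2-SVP to ωB97M-V/def2-TZVP changes the reaction energy of the 3-furyl member by 0.0 kcal/mol and that of the (methoxycarbonyl)methyl member by +1.4 kcal/mol; with its sign, the difference is -1.6 kcal/mol before and -0.2 kcal/mol after the change, 1.4 kcal/mol apart. For 249 pairs from 225 reactions of the class, 0.5 kcal/mol is the median size of a difference's change, 0.6 kcal/mol that of a reaction energy's shift; in eight pairs out of ten the change is 1.2 kcal/mol or less; 157 pairs can be ranked at B3LYP-D3(BJ)/def2-SVP, and at ωB97M-V/def2-TZVP the ranking is unchanged in 139, reversed in none and lost, as too close, in 18; this pair was itself counted. For a pair of the class that was not counted, no correction is applied: the difference at B3LYP-D3(BJ)/def2-SVP is taken over at ωB97M-V/def2-TZVP, and eight times out of ten that misses by 1.2 kcal/mol or less; in 139 of the 157 ranked pairs the lower member stays the same; single reaction energies are shifted more, but less than twice as much: 0.6 kcal/mol against 0.5 kcal/mol in the median; the 1.2 kcal/mol reflects how the differences scatter, not how accurate either level is. The rule, applied to this pair, misses by 1.4 kcal/mol, outside the 1.2 kcal/mol allowed; at B3LYP-D3(BJ)/def2-SVP the lower reaction energy belongs to the (methoxycarbonyl)methyl member; at ωB97M-V/def2-TZVP the call is too close.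

How often such an estimate holds was counted on some computed cases of the class; for further cases it may hold less often.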